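`CC(C)(c1cccc(Cl)c1)[C:7]#[CH:9].Cl[B:3](Cl)[Cl:4]`

Which bonds have to be made and broken between C9, C7, B3 and Cl4 in `CC(C)(c1cccc(Cl)c1)[C:7]#[CH:9].Cl[B:3](Cl)[Cl:4]>>CC(C)(c1cccc(Cl)c1)/[C:7](=[CH:9]/[B:3](Cl)Cl)[Cl:4]`, and what do the two sides of this step look like?

As drawn, from left to right, this step is a haloboration of an alkyne, boron and the halogen adding to one side over four centres.

Two bonds have to be made, C9-B3 and C7-Cl4, and one has to be broken, B3-Cl4. The left side consists of two molecules. One is `[CH:9]#[C:7]C(C)(C)c1cccc(Cl)c1`, a terminal alkyne in which C9 is the alkyne end, bearing a hydrogen, and C7 is the inner alkyne carbon. C7 carries a quaternary carbon, and that carbon bears two methyl groups and a meta-chlorophenyl group. The other molecule is `Cl[B:3](Cl)[Cl:4]`, boron trichloride, in which B3 bears Cl4 and two further chlorines.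

The right side is one molecule, `CC(C)(/[C:7]([Cl:4])=[CH:9]/[B:3](Cl)Cl)c1cccc(Cl)c1`, an alkenyl dichloroborane. Here boron stands on the terminal carbon C9, next to its hydrogen, and Cl4 stands on the inner carbon C7, next to the quaternary carbon. B3 has two chlorines and C9 as its three neighbours. C9-C7, drawn as a triple bond in the alkyne, is drawn as a double bond in the product. Across that double bond, B3 and Cl4 stand cis to each other, and the quaternary carbon stands trans to B3.

The level is B3LYP-D3(BJ)/def2-SVP in the gas phase, for geometries and harmonic frequencies too; throughout this class two molecules become one; both reaction energies are taken between the separate, relaxed molecules of the two sides, the reactant side's energy being taken off the product side's.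

The electronic reaction energy of this step, -23.8 kcal/mol, becomes -20.8 kcal/mol with zero-point energy: the correction amounts to +3.0 kcal/mol.

Zero-point energy is what vibrations hold even at absolute zero, and the correction is its change from the reactant side to the product side; two molecules end as one, so free motion has turned into further vibrations, and the product side holds more zero-point energy.

Across all classes, over 30,156 computed steps in which two molecules become one (none larger than 28 non-hydrogen atoms), the middle one of the corrections is +4.5 kcal/mol; four in five stay between +3.4 kcal/mol and +5.6 kcal/mol; a step of an unknown class can go by the rule by the count of molecules: add 4.5 kcal/mol to its electronic reaction energy, with a margin of 1.1 kcal/mol. That margin comes from the classes counted, most of them cycloadditions, and holds less often outside them.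

Taken by itself, this class has 87 counted steps with a median correction of +2.7 kcal/mol, and +2.4 kcal/mol to +3.0 kcal/mol holds four in five; this step lies at the upper end of that range.

The class's rule gives a further step's reaction energy with zero-point energy as its electronic reaction energy plus 2.7 kcal/mol, and its margin is 0.3 kcal/mol, that range's farthest reach from its median, which covers at least four in five of the counted steps; such a margin covers the correction alone and says nothing of how accurate either reaction energy is.

For this step the estimate by the count of molecules is -19.3 kcal/mol, the computed value -20.8 kcal/mol: 1.5 kcal/mol away, outside the count's margin of 1.1 kcal/mol.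

The class's rule yields -23.8 kcal/mol plus 2.7 kcal/mol, that is -21.1 kcal/mol, and leaves 0.3 kcal/mol to the computed -20.8 kcal/mol: inside the class's margin of 0.3 kcal/mol; here the class's rule comes nearer.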